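Student: What happens in this reaction, and what barrier does it have?

Tutor: Start with the groups on the reacting atoms, in the reaction as drawn: `C[C:3](=[O:6])[N:7](C)[SiH2:1]C(F)(F)F>>C/[C:3]([O:6][SiH2:1]C(F)(F)F)=[N:7]\C`. As drawn, from left to right, this step is a 1,3-shift of a silyl group from nitrogen to oxygen. The reactant, `C[C:3](=[O:6])[N:7](C)[SiH2:1]C(F)(F)F`, is an amide with a silyl group on its nitrogen. C3 is the carbonyl carbon: it carries a methyl group, a double bond to O6 and a single bond to N7. N7 has three neighbours: C3, a methyl group and Si1. Si1 has four neighbours: N7, two hydrogens and a trifluoromethyl group, attached through the carbon of that group. O6 has one neighbour, C3. Si1 and O6 are the two ends of a chain of four atoms, Si1, N7, C3 and O6, and these are the reacting atoms. The methyl group on C3, the methyl group on N7, the two hydrogens and the trifluoromethyl group stay on their atoms as drawn.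

The changes all lie within that chain. Si1-N7 breaks and Si1-O6 forms. C3-O6 drops to a single bond, and N7-C3 rises to a double bond. What is new in the product, `C/[N:7]=[C:3](\C)[O:6][SiH2:1]C(F)(F)F`, is the silicon-oxygen bond and the carbon-nitrogen double bond: O6 now bears C3 and Si1, and N7 bears C3 and its methyl group.

Both barriers count from the reactant at its lowest located minimum, at B3LYP-D3(BJ)/def2-SVP in the gas phase, with geometries and harmonic frequencies of that level; in this class one molecule passes through the saddle point. Vibrations keep half a quantum each even at absolute zero: the zero-point energy; its change on the way to the saddle point goes into the barrier. 9.1 kcal/mol in electronic energy, 8.9 kcal/mol with zero-point energy: a correction of -0.2 kcal/mol. In the 104 reactions counted for this class the median correction is -0.5 kcal/mol, four in five from -0.8 kcal/mol to -0.3 kcal/mol. What to try on a further reaction of the class: take off 0.5 kcal/mol, allow a margin of 0.3 kcal/mol; at least four cases in five stayed inside that. 9.1 kcal/mol less 0.5 kcal/mol leaves 8.6 kcal/mol; computed: 8.9 kcal/mol; the gap, 0.3 kcal/mol, lies inside the margin.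

How often such an estimate holds was counted on some computed cases of the class; for further cases it may hold less often.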